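Trust the drawing for connectivity and for nothing else. `[CH:9]#[N+:2][O-:3].COC(=O)[C:7](NC(C)=O)=[CH2:4]>>COC(=O)[C@:7]1(NC(C)=O)[CH:9]=[N:2][O:3][CH2:4]1` On the left, C9 carries one hydrogen and a triple bond to N2; N2 bears the positive formal charge and O3, bonded to N2, the negative one. Nothing else sits on C9. In the second molecule, C7 carries the methyl ester through its carbonyl carbon and the acetamido group through its nitrogen, and C7 is double-bonded to C4. C4 is a methylene end, with two hydrogens and no other group.

As drawn, from left to right, this step is a 1,3-dipolar cycloaddition of a nitrile oxide to an alkene.

Two bonds form as drawn. C9-C7 forms, joining the carbon of the nitrile oxide to the carbon that bears both groups. O3-C4 forms, joining the oxygen to the methylene end. C7-C4 drops to a single bond. C9-N2 is drawn triple on the left and double on the right. In the drawn product a ring of five atoms runs C7, C9, N2, O3, C4, and C7 has four neighbours: the ester carbon, the amide nitrogen, C9 and C4. The formal charges on N2 and O3 are gone on the right.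

Energies and lengths are for the calculation to supply. Unless the sentence names something else, read every energy as electronic energy at B3LYP-D3(BJ)/def2-SVP in the gas phase and every barrier as measured from the complex of the two partners. The bond orders are of Wiberg's kind, in the IAO basis.

Take C9 and C7, then O3 and C4: how far apart do these pairs stand at a point on the climb, and at what energy? 23% into the stretch of the path in which the bonds change, the electronic energy at B3LYP-D3(BJ)/def2-SVP in the gas phase stands at 19.8 kcal/mol above the complex of the two partners; C9-C7 is 2.39 Å long (bond order 0.14), O3-C4 is 2.27 Å long (0.17).

Where does the transition state lie? The transition state comes at 39% of the stretch of the path in which the bonds change. Is that per cent also the measure of how far the bonds have come? Judged by how far the bond changes have come at the transition state, 32% on average (under 40% early, over 60% late), the transition state is early; the per cent of the stretch says where it lies on the way, which is another measure. And how high is it? The climb comes out as a barrier of 22.4 kcal/mol above the complex of the two partners, in electronic energy at B3LYP-D3(BJ)/def2-SVP in the gas phase. Beside it stands a barrier of 23.6 kcal/mol above the complex of the two partners, in electronic energy at ωB97M-V/def2-TZVP//B3LYP-D3(BJ)/def2-SVP in the gas phase.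

As for the form of the path, the path runs in one stage. The reacting atoms form a ring of five atoms at the transition state. The optimised structure there is s-trans: the non-reacting carbonyl group on C7 has its oxygen on the side of its bond to C7 away from the double bond C7-C4.

What do C9 and C7, and O3 and C4, show further along the path? 99% into the stretch of the path in which the bonds change, the electronic energy at B3LYP-D3(BJ)/def2-SVP in the gas phase stands at 17.0 kcal/mol below the complex of the two partners; C9-C7 is 1.59 Å long (bond order 0.90), O3-C4 is 1.55 Å long (0.88). From the point at 99% of that stretch the energy has 7.3 kcal/mol yet to fall to the minimum at the product end of the path. The step has a reaction energy of -24.3 kcal/mol between the minima at the two ends of the path, in electronic energy at B3LYP-D3(BJ)/def2-SVP in the gas phase. With the geometries unchanged, a better level, ωB97M-V/def2-TZVP, gives this step a reaction energy of -34.6 kcal/mol.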